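On the scheme `O=[N+]([O-])/[CH:6]=[CH:3]/[CH:1]=[CH2:9].O=C1OCC[C:2]1=[CH2:7]>>O=C1OCC[C@@:2]12[C@H:6]([N+](=O)[O-])[CH:3]=[CH:1][CH2:9][CH2:7]2` I look first at what hangs on the carbons that change. In the open-chain partner a nitro group sits directly on C6, and the other end, C9, is a methylene end carrying hydrogens alone. C6 and C3 share one double bond, C1 and C9 the other, with a single bond between C3 and C1. The second partner is a five-membered ring with an ester linkage in it: C2 is a ring carbon right next to the carbonyl carbon, and C7 is a methylene end joined to C2 by a double bond.

As drawn, from left to right, this step is a Diels-Alder reaction.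

Across the arrow, two bonds form, C9-C7 and C6-C2, and a new ring closes. C1-C3 rises to a double bond. C9-C1 drops to a single bond, C3-C6 drops to a single bond, and C7-C2 drops to a single bond. The nitro-bearing C6 now stands beside C2, and C2 belongs to both rings.

How high is the climb to the saddle point, and which number do I write down for it? How far does that number move when the geometries stay and the method for the energy changes?

Unless something else is named, barriers are counted from the separated molecules and given in electronic energy, in the gas phase, at ωB97M-V/def2-TZVP//B3LYP-D3(BJ)/def2-SVP.

The climb to the exo saddle point comes out as a barrier of 16.7 kcal/mol above the separated molecules, in electronic energy at ωB97M-V/def2-TZVP//B3LYP-D3(BJ)/def2-SVP in the gas phase.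

Now for the same structures under the other methods. Side by side, on the geometries optimised at B3LYP-D3(BJ)/def2-SVP, the saddle point's and those of the minima on both sides, the barrier in electronic energy above the separated molecules in the gas phase comes to 8.3 kcal/mol at B3LYP-D3(BJ)/def2-SVP, 11.3 kcal/mol at PBE0-D3(BJ)/def2-TZVP, 15.7 kcal/mol at ωB97X-D/6-311+G(d,p), 13.0 kcal/mol at ωB97X-D/def2-SVP and 16.7 kcal/mol at ωB97M-V/def2-TZVP.

The level that produced the geometries gives each of the others a reference point, so I take them one at a time.

With B3LYP-D3(BJ)/def2-SVP as the reference, PBE0-D3(BJ)/def2-TZVP//B3LYP-D3(BJ)/def2-SVP gives a barrier, counted from the separated molecules, that is 3.0 kcal/mol higher, in electronic energy in the gas phase.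

Two entries carry the same method name with different basis sets, and here is the one with the smaller name on the page.

With B3LYP-D3(BJ)/def2-SVP as the reference, ωB97X-D/def2-SVP//B3LYP-D3(BJ)/def2-SVP gives a barrier, counted from the separated molecules, that is 4.7 kcal/mol higher, in electronic energy in the gas phase.

Its partner comes next.

With B3LYP-D3(BJ)/def2-SVP as the reference, ωB97X-D/6-311+G(d,p)//B3LYP-D3(BJ)/def2-SVP gives a barrier, counted from the separated molecules, that is 7.4 kcal/mol higher, in electronic energy in the gas phase.

Where does the step lead, once the new ring stands?

The calculation reports a -31.2 kcal/mol reaction energy between the minima at the two ends of the path, in electronic energy at B3LYP-D3(BJ)/def2-SVP in the gas phase.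

The path ends with a -35.6 kcal/mol reaction energy between the minima at the two ends of the path, in electronic energy at ωB97M-V/def2-TZVP//B3LYP-D3(BJ)/def2-SVP in the gas phase.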